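Bonds to track in `[CH:8]#[CH:2].CC(C)O[BH:9]OC(C)C>>CC(C)O[B:9](OC(C)C)[CH:8]=[CH2:2]`: C8-B9 forms, C2-H9 forms, B9-H9 breaks. So H9 ends up on C2, and B9 ends up on C8, the other carbon of the alkyne. Reading the two sides, C8-C2 is a triple bond on the left and a double bond on the right. Boron carries its two isopropoxy groups on both sides, and neither oxygen belongs to the bonds that form or break.

The step drawn here, read from left to right, is a hydroboration of an alkyne by a free monomeric borane, boron and hydrogen adding to one side over four centres.

Geometry note for later: the saddle point and the minima on both sides were optimised at B3LYP-D3(BJ)/def2-SVP in the gas phase, and every other level in these notes is a single point on those structures. What do I want from this step? How high is the barrier, what does the reaction energy come to, and how far do those two numbers differ from one level to the next?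

Convention for these notes: unless something else is named, an energy here is an electronic energy at B3LYP-D3(BJ)/def2-SVP in the gas phase, and a barrier is counted from the separated molecules. Start with the level of the optimisation itself. The climb to the saddle point comes out as a 32.9 kcal/mol barrier in electronic energy above the separated molecules at B3LYP-D3(BJ)/def2-SVP in the gas phase. The whole step comes with a reaction energy in electronic energy between the separate, relaxed molecules of the two sides at B3LYP-D3(BJ)/def2-SVP in the gas phase that comes to -53.5 kcal/mol.

Now the single points, one change at a time. The opening one is B3LYP/def2-SVP, which keeps the basis set of the optimisation. What stands at the saddle point now? The calculation has a 38.8 kcal/mol barrier in electronic energy above the separated molecules at B3LYP/def2-SVP//B3LYP-D3(BJ)/def2-SVP in the gas phase. For the whole step there is a reaction energy in electronic energy between the separate, relaxed molecules of the two sides at B3LYP/def2-SVP//B3LYP-D3(BJ)/def2-SVP in the gas phase that comes to -49.1 kcal/mol. Going from B3LYP-D3(BJ)/def2-SVP to B3LYP/def2-SVP//B3LYP-D3(BJ)/def2-SVP, in electronic energy in the gas phase, raises the barrier, counted from the separated molecules, by 5.9 kcal/mol.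

Next, the basis set. B3LYP-D3(BJ)/def2-TZVP keeps the functional of the optimisation and swaps the basis set. The saddle point here carries a 38.4 kcal/mol barrier in electronic energy above the separated molecules at B3LYP-D3(BJ)/def2-TZVP//B3LYP-D3(BJ)/def2-SVP in the gas phase. The step overall shows a reaction energy in electronic energy between the separate, relaxed molecules of the two sides at B3LYP-D3(BJ)/def2-TZVP//B3LYP-D3(BJ)/def2-SVP in the gas phase that comes to -48.7 kcal/mol. Going from B3LYP-D3(BJ)/def2-SVP to B3LYP-D3(BJ)/def2-TZVP//B3LYP-D3(BJ)/def2-SVP, in electronic energy in the gas phase, raises the barrier, counted from the separated molecules, by 5.5 kcal/mol.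

Two levels remain, and each of them changes functional and basis set at once. Take M06-2X/6-311+G(d,p) to begin with. Its single points yield a 35.5 kcal/mol barrier in electronic energy above the separated molecules at M06-2X/6-311+G(d,p)//B3LYP-D3(BJ)/def2-SVP in the gas phase. Over the whole step they yield a reaction energy in electronic energy between the separate, relaxed molecules of the two sides at M06-2X/6-311+G(d,p)//B3LYP-D3(BJ)/def2-SVP in the gas phase that comes to -48.4 kcal/mol. Going from B3LYP-D3(BJ)/def2-SVP to M06-2X/6-311+G(d,p)//B3LYP-D3(BJ)/def2-SVP, in electronic energy in the gas phase, raises the barrier, counted from the separated molecules, by 2.6 kcal/mol.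

One more to go. Here the saddle point stands at a 35.6 kcal/mol barrier in electronic energy above the separated molecules at ωB97X-D/6-311+G(d,p)//B3LYP-D3(BJ)/def2-SVP in the gas phase. For the two sides I note a reaction energy in electronic energy between the separate, relaxed molecules of the two sides at ωB97X-D/6-311+G(d,p)//B3LYP-D3(BJ)/def2-SVP in the gas phase that comes to -50.9 kcal/mol. Going from B3LYP-D3(BJ)/def2-SVP to ωB97X-D/6-311+G(d,p)//B3LYP-D3(BJ)/def2-SVP, in electronic energy in the gas phase, raises the barrier, counted from the separated molecules, by 2.7 kcal/mol.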